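Two starting molecules, `[CH:7]#[N+:8][CH2-:2]` and `O=[N+]([O-])[C:9]1=[CH:5]CCCC1`, can combine in two ways, and the paths differ in which atom meets which. One molecule is a chain of three heavy atoms: C7 carries one hydrogen and is triply bonded to N8, N8 bears a formal positive charge, and C2, a methylene end, bears a formal negative charge. The other is a six-membered carbon ring with one double bond, between C9 and C5; C9 carries the nitro group, C5 carries one hydrogen, and four methylene groups complete the ring. The two ends of the chain, C7 and C2, each need a new partner, and the two carbons of the double bond offer two possible pairings.

Path 1 joins C7 to C9 and C2 to C5: `[CH:7]#[N+:8][CH2-:2].O=[N+]([O-])[C:9]1=[CH:5]CCCC1>>O=[N+]([O-])[C@@:9]12CCCC[C@@H:5]1[CH2:2][N:8]=[CH:7]2`. Here C7-C9 and C2-C5 form. Path 2 exchanges the partners: `[CH:7]#[N+:8][CH2-:2].O=[N+]([O-])[C:9]1=[CH:5]CCCC1>>O=[N+]([O-])[C@@:9]12CCCC[C@@H:5]1[CH:7]=[N:8][CH2:2]2`. Here C7-C5 and C2-C9 form. On either path C9-C5 drops to a single bond, and the triple bond of the chain ends as a double bond between carbon and nitrogen. Each product is a fused bicycle: a five-membered ring holding one nitrogen shares an edge with the six-membered carbon ring, and the nitro group stands at one of the two shared carbons. The connectivity around that carbon tells the two products apart: in `O=[N+]([O-])[C@]12C=NC[C@H]1CCCC2` it is bonded to the carbon of the carbon-nitrogen double bond, and in `O=[N+]([O-])[C@@]12CCCC[C@@H]1C=NC2` to the methylene carbon.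

Three questions are open. How far apart are the reacting atoms at each transition state? How high is each barrier? And what differs between the two transition states apart from the pairing itself?

Charges are IAO charges and bond orders are Wiberg bond orders in the IAO basis, at B3LYP-D3(BJ)/def2-SVP. The optimised saddle point of path 1 has lengths of 2.43 Å for C7-C9 and 2.35 Å for C2-C5 at the transition state of path 1. For path 2, the saddle point has lengths of 2.21 Å for C7-C5 and 2.69 Å for C2-C9 at the transition state of path 2. The transition state is early in both paths.

The next question concerns the energy needed to reach these two structures. The setting, unless another is named: electronic energy, ωB97M-V/def2-TZVP//B3LYP-D3(BJ)/def2-SVP, the gas phase, with a barrier measured from the separated molecules. Set side by side in the calculation, going from path 1 to path 2 lowers the barrier in electronic energy above the separated molecules at ωB97M-V/def2-TZVP//B3LYP-D3(BJ)/def2-SVP in the gas phase by 1.3 kcal/mol, from 5.5 kcal/mol to 4.2 kcal/mol. Path 2 is favoured over path 1, of the paths computed.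

Now the charges at the reacting carbons: does electron density sit differently at the two saddle points? Start with C7, the end of the chain that meets C9 on path 1 and C5 on path 2. The charge on C7 at the transition state of path 1, -0.10 e, is more negative than that at the transition state of path 2, -0.07 e. The other end of the chain is C2, joined to C5 on path 1 and to C9 on path 2. The charge on C2 at the transition state of path 1, -0.21 e, and that at the transition state of path 2, -0.22 e, are about the same. On the ring, C9 and C5 are the atoms to compare. Path 1 has 0.02 e on C9 at the transition state of path 1 and -0.15 e on C5. Path 2 has -0.02 e on C9 at the transition state of path 2 and -0.11 e on C5.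

How do the two products stand against the starting molecules? The reaction energy in electronic energy between the separate, relaxed molecules of the two sides at ωB97M-V/def2-TZVP//B3LYP-D3(BJ)/def2-SVP in the gas phase on path 2, -75.0 kcal/mol, is lower than that on path 1, -73.7 kcal/mol. The method that supplied the geometries gives its own pair of barriers: the barrier in electronic energy above the separated molecules at B3LYP-D3(BJ)/def2-SVP in the gas phase on path 2, 0.6 kcal/mol, is lower than that on path 1, 2.4 kcal/mol.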